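Which bonds have to be made and broken in `C[Si](C)(C)[N:9]=[N+:8]=[N-:7].CO[C:4]#[CH:3]>>CO[c:4]1[n:9]([Si](C)(C)C)[n:8][n:7][cH:3]1`?

Two bonds have to be made, N9-C4 and N7-C3, and no bond has to break outright. Three existing bonds stay between the same atoms at a reduced bond order: N9-N8, N8-N7 and C4-C3. The step drawn here, read from left to right, is a 1,3-dipolar cycloaddition of an azide to an alkyne.

Take the azide, `C[Si](C)(C)[N:9]=[N+:8]=[N-:7]`, from one end of its chain to the other. N9 carries a trimethylsilyl group, a silicon atom with three methyl groups, and this is the one substituent on the chain. N9 is joined by a double bond to N8, which has the formal positive charge. N8 is joined by a double bond to N7, the bare end of the chain, which has the formal negative charge.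

The alkyne, `[CH:3]#[C:4]OC`, is methoxyacetylene. Its two carbon atoms, C4 and C3, share the triple bond. C4 carries the oxygen of a methoxy group, and C3 carries one hydrogen.

Now pair the ends as the labels do. N9, the nitrogen with the silyl group, is joined to C4, the carbon with the methoxy group. N7, the bare nitrogen, is joined to C3, the carbon with the hydrogen. N8 makes no new bond.

What is new in `CO[c:4]1[cH:3][n:7][n:8][n:9]1[Si](C)(C)C` is a five-membered triazole ring of three nitrogen atoms and two carbon atoms, closed by N9-C4 and N7-C3. In that ring N9 bears the trimethylsilyl group, C4 the methoxy group and C3 its hydrogen, and the drawing shows no formal charges.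

Barriers from the separated molecules, in electronic energy, in the gas phase, on geometries optimised at B3LYP-D3(BJ)/def2-SVP.

+4.4 kcal/mol: by so much this step's barrier moves from B3LYP-D3(BJ)/def2-SVP, 15.0 kcal/mol, to B3LYP-D3(BJ)/def2-TZVP, 19.4 kcal/mol.

Over 131 steps of the class, computed alike, that change has a median of +3.6 kcal/mol; its middle eight tenths run from +3.0 kcal/mol to +4.9 kcal/mol: this step lies inside that span.

A next step of this class computed alike: its barrier at B3LYP-D3(BJ)/def2-SVP plus the class's median, give or take 1.3 kcal/mol, is what to expect at B3LYP-D3(BJ)/def2-TZVP: it held in eight of ten or more of these steps.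

For this step the sum is 18.6 kcal/mol and the barrier at B3LYP-D3(BJ)/def2-TZVP 19.4 kcal/mol: 0.8 kcal/mol apart, within the allowance; without the median added the miss is 4.4 kcal/mol; this step is one of the 131 steps counted.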